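`O=[c:9]1[o:7][c:1](-c2ccccc2Cl)[n:6][s:4]1>>O=[C:9]=[O:7].Clc1ccccc1[C:1]#[N+:6][S-:4]`

`CC[c:1]1[n:6][s:4][c:9](=O)[o:7]1>>CC[C:1]#[N+:6][S-:4].O=[C:9]=[O:7]`

As drawn, from left to right, either reaction is a loss of carbon dioxide from a 1,3,4-oxathiazol-2-one to a nitrile sulfide.

The single change between the two structures is the group on C1: the 2-chlorophenyl member carries a benzene ring there, bound through one ring carbon and bearing chlorine on the neighbouring ring carbon, and the ethyl member carries an ethyl group, bound through its methylene carbon. The remainder of the reactant is common to both members: a five-membered ring that runs from C1 through N6, S4, C9 and O7 back to C1, with a carbonyl oxygen outside the ring on C9. In both reactions two ring bonds break, C1-O7 and S4-C9, and no bond forms. The changed group stands directly on C1, one end of the breaking bond C1-O7. The two breaks cut the ring into two fragments. One fragment holds C9, O7 and the carbonyl oxygen; it is carbon dioxide, with C9-O7 drawn as a double bond. The other holds the chain of C1, N6 and S4; it is the nitrile sulfide, with C1-N6 drawn as a triple bond, a formal positive charge on N6, a formal negative charge on S4, and each member's group on C1.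

For either member a barrier is the height above the reactant at its lowest located minimum; no structure is optimised anew for either level: the geometries are those of B3LYP-D3(BJ)/def2-SVP; all barriers here are electronic energies in the gas phase; a gap is called only where it is larger than 1.0 kcal/mol.

At B3LYP-D3(BJ)/def2-SVP the calculation gives 31.0 kcal/mol for the 2-chlorophenyl member and 32.6 kcal/mol for the ethyl member; the gap is 1.6 kcal/mol, and the lower barrier is the 2-chlorophenyl member's.

For the 2-chlorophenyl member the barrier at B3LYP-D3(BJ)/def2-TZVP is 30.3 kcal/mol, for the ethyl member it is 32.1 kcal/mol; between the two lies a gap of 1.8 kcal/mol, the 2-chlorophenyl member being the lower.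

Between B3LYP-D3(BJ)/def2-SVP and B3LYP-D3(BJ)/def2-TZVP the two barriers move by -0.7 kcal/mol (the 2-chlorophenyl member) and -0.5 kcal/mol (the ethyl member); the gap between the two, counted as the ethyl member's barrier less the 2-chlorophenyl member's, changes from +1.6 kcal/mol to +1.8 kcal/mol, by 0.2 kcal/mol.

With 189 pairs of 157 reactions of this class counted, a barrier's move has a median size of 0.6 kcal/mol, a gap's move one of 0.2 kcal/mol, and eight of ten gaps move by no more than 0.4 kcal/mol; taken over the 73 pairs whose gap is called at B3LYP-D3(BJ)/def2-SVP: the same order at B3LYP-D3(BJ)/def2-TZVP in 72, the other order in none, too close to call in 1; this pair is one of those counted.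

For a further pair of this class, take the gap at B3LYP-D3(BJ)/def2-SVP as the estimate of the gap at B3LYP-D3(BJ)/def2-TZVP, usually to within 0.4 kcal/mol; a barrier by itself moves by 0.6 kcal/mol in the median, at least twice as far as a gap (0.2 kcal/mol); how true either level is lies outside these numbers.

Here the gap moves by 0.2 kcal/mol, which is within the allowance of 0.4 kcal/mol; the order of the two holds, with the 2-chlorophenyl member the lower at B3LYP-D3(BJ)/def2-SVP as at B3LYP-D3(BJ)/def2-TZVP.

How often such an estimate holds was counted on some computed cases of the class; for further cases it may hold less often.

On the same geometries the more reliable ωB97M-V/def2-TZVP gives barriers of 38.3 kcal/mol for the 2-chlorophenyl member and 39.0 kcal/mol for the ethyl member. By those values the two barriers are too close to rank.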